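`C[C:7](=[CH2:6])[C:8](F)=[CH2:9].FC(F)(F)[CH:1]=[O:5]`

Question: what does exchanging the methyl group on C1 of the aldehyde for a trifluoromethyl group do to the barrier and to the transition state of its cycloaddition with the fluorinated diene?

Start from the structures as drawn. The diene `C[C:7](=[CH2:6])[C:8](F)=[CH2:9]` carries a methyl group on C7 and a fluorine on C8, the two inner carbons, while its methylene ends C6 and C9 are the atoms that take up new bonds. The aldehyde is `FC(F)(F)[CH:1]=[O:5]` in one member and `C[CH:1]=[O:5]` in the other. The varied group sits directly on C1, an atom that itself receives a new bond, and one atom away from O5. In both members C6-C1 forms and C9-O5 forms, which gives the ring of `CC1=C(F)CO[C@H](C(F)(F)F)C1` or `CC1=C(F)CO[C@H](C)C1`.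

The forecaster reasoned that the diene would supply electrons and the carbonyl group would accept them. It reasoned that the barrier should depend on how readily the aldehyde accepts. The methyl group was expected to push electron density toward the carbonyl group, which should leave that aldehyde sluggish. The three fluorines were expected to pull density off C1, and the forecaster thought that this would make C1 a stronger electrophile toward C6. The forecaster expected the trifluoromethyl member to have the lower barrier.

On conventions, what follows is electronic energy at ωB97M-V/def2-TZVP on geometries from B3LYP-D3(BJ)/def2-SVP in the gas phase wherever nothing else is named, with each barrier counted from the separated molecules. The blind forecast that the trifluoromethyl member would have the lower barrier holds: the barrier in electronic energy above the separated molecules at ωB97M-V/def2-TZVP//B3LYP-D3(BJ)/def2-SVP in the gas phase for the trifluoromethyl member, 18.0 kcal/mol, is lower than that for the methyl member, 28.9 kcal/mol. For the step from one member to the other, the barrier in electronic energy above the separated molecules at ωB97M-V/def2-TZVP//B3LYP-D3(BJ)/def2-SVP in the gas phase of the trifluoromethyl member lies 10.9 kcal/mol below that of the methyl member. As to the size of that gap, the blind forecast of 6.0 kcal/mol for the gap by which the trifluoromethyl member would lie below the other, both barriers taken in electronic energy above the separated molecules at ωB97M-V/def2-TZVP//B3LYP-D3(BJ)/def2-SVP in the gas phase, came out 4.9 kcal/mol too small.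

Now the two transition states, each a ring of six reacting atoms in the endo shape. Throughout, charges are IAO charges and bond orders are Wiberg bond orders in the IAO basis, at B3LYP-D3(BJ)/def2-SVP. The changed group stands on C1. The bond to ask about at once is C6-C1, set against C9-O5. The optimised saddle points show that at the transition state of the trifluoromethyl member, C6-C1 is further along than C9-O5, and that at the transition state of the methyl member, C9-O5 is less advanced than C6-C1. On how evenly the bonds change, the synchronicity at the transition state of the methyl member, 0.82, is larger than that at the transition state of the trifluoromethyl member, 0.71. At the substituted carbon itself, the charge on C1 at the transition state of the trifluoromethyl member, 0.11 e, is more negative than that at the transition state of the methyl member, 0.17 e. Elsewhere in the ring, the two members are about the same in the mean share of their change in bond order that the two forming bonds have made, the charge on C6, the charge on C9 and the charge on O5, all at the transition state. At the end of the step, the reaction energy in electronic energy between the separate, relaxed molecules of the two sides at ωB97M-V/def2-TZVP//B3LYP-D3(BJ)/def2-SVP in the gas phase for the methyl member, -26.3 kcal/mol, is higher than that for the trifluoromethyl member, -34.9 kcal/mol. With the energies taken at the level of the geometries, the barrier in electronic energy above the separated molecules at B3LYP-D3(BJ)/def2-SVP in the gas phase for the methyl member, 23.1 kcal/mol, is higher than that for the trifluoromethyl member, 11.3 kcal/mol.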